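As drawn, the reaction is `[CH:3]#[N+:2][CH2-:4].COC(=O)O[C:5]1=[CH:1]CCCC1>>COC(=O)O[C@:5]12CCCC[C@H:1]1[CH:3]=[N:2][CH2:4]2`. On the left stands a chain of three heavy atoms: C3 carries one hydrogen and a triple bond to the positively charged N2, and N2 carries the methylene end C4, which bears the formal negative charge. Its partner is a six-membered carbocycle with one ring double bond, C1-C5. C5 bears the methyl carbonate group through oxygen, and C1 bears one hydrogen. C3-C1 forms, C4-C5 forms, C3-N2 drops to a double bond, and C1-C5 drops to a single bond. The product holds a new five-membered ring of C1, C3, N2, C4 and C5, which shares an edge with the carbocycle, and the carbonate group stays on C5.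

As drawn, from left to right, this step is a 1,3-dipolar cycloaddition of a nitrile ylide to an alkene.

The structures alone leave two matters open. How high is the saddle point above the separated molecules, and what does each level of theory do to that number? In this case the saddle point and the minima on both sides were optimised at B3LYP-D3(BJ)/def2-SVP in the gas phase, and each other level discussed is a single point on those geometries. For what comes next, energies are given in electronic energy at B3LYP-D3(BJ)/def2-SVP in the gas phase and a barrier is counted from the separated molecules, unless something else is named.

The shifts come first. Set against B3LYP-D3(BJ)/def2-SVP, B3LYP/def2-SVP//B3LYP-D3(BJ)/def2-SVP raises the barrier, counted from the separated molecules, by 8.1 kcal/mol; both barriers are in electronic energy in the gas phase. Next in line, set against B3LYP-D3(BJ)/def2-SVP, M06-2X/def2-TZVP//B3LYP-D3(BJ)/def2-SVP raises the barrier, counted from the separated molecules, by 3.3 kcal/mol; both barriers are in electronic energy in the gas phase. A third functional enters at this point: set against B3LYP-D3(BJ)/def2-SVP, PBE0-D3(BJ)/def2-SVP//B3LYP-D3(BJ)/def2-SVP moves the barrier, counted from the separated molecules, by 0.8 kcal/mol: the two values count as about the same; both barriers are in electronic energy in the gas phase. Then come two levels that share one functional and differ in basis set. For one of these, set against B3LYP-D3(BJ)/def2-SVP, ωB97X-D/6-311+G(d,p)//B3LYP-D3(BJ)/def2-SVP raises the barrier, counted from the separated molecules, by 2.7 kcal/mol; both barriers are in electronic energy in the gas phase. For the other, set against B3LYP-D3(BJ)/def2-SVP, ωB97X-D/def2-TZVP//B3LYP-D3(BJ)/def2-SVP raises the barrier, counted from the separated molecules, by 4.6 kcal/mol; both barriers are in electronic energy in the gas phase.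

What, then, are the barriers themselves? With the saddle point and the minima on both sides kept as optimised at B3LYP-D3(BJ)/def2-SVP, the barrier in electronic energy above the separated molecules in the gas phase comes to 9.9 kcal/mol at B3LYP-D3(BJ)/def2-SVP, 18.0 kcal/mol at B3LYP/def2-SVP, 13.2 kcal/mol at M06-2X/def2-TZVP, 9.1 kcal/mol at PBE0-D3(BJ)/def2-SVP, 12.6 kcal/mol at ωB97X-D/6-311+G(d,p) and 14.5 kcal/mol at ωB97X-D/def2-TZVP.

Where does the product stand relative to the separated molecules? The calculation gives a -69.7 kcal/mol reaction energy between the separate, relaxed molecules of the two sides, in electronic energy at B3LYP-D3(BJ)/def2-SVP in the gas phase. Beside it stands a -61.3 kcal/mol reaction energy between the separate, relaxed molecules of the two sides, in electronic energy at B3LYP/def2-SVP//B3LYP-D3(BJ)/def2-SVP in the gas phase. The next entries are a -72.0 kcal/mol reaction energy between the separate, relaxed molecules of the two sides, in electronic energy at M06-2X/def2-TZVP//B3LYP-D3(BJ)/def2-SVP in the gas phase and a -79.4 kcal/mol reaction energy between the separate, relaxed molecules of the two sides, in electronic energy at PBE0-D3(BJ)/def2-SVP//B3LYP-D3(BJ)/def2-SVP in the gas phase. Then comes a -76.7 kcal/mol reaction energy between the separate, relaxed molecules of the two sides, in electronic energy at ωB97X-D/6-311+G(d,p)//B3LYP-D3(BJ)/def2-SVP in the gas phase. The remaining level gives a -73.7 kcal/mol reaction energy between the separate, relaxed molecules of the two sides, in electronic energy at ωB97X-D/def2-TZVP//B3LYP-D3(BJ)/def2-SVP in the gas phase.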